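Note to self on this step. The forecaster had the structures, the bonds that change, the level and the medium in front of it, and it had no number from the calculation. The step as drawn: `C[NH:5]/[CH:6]=[C:4](/N)[C:1]#N>>C[NH:5][C:1]#N.N[C:4]#[CH:6]`.

Reading the drawing: in the reactant N5 carries a methyl group and a bond to C6, C6 is double-bonded to C4, and C4 carries an amino group and the cyano group through C1. N5-C1 forms, while C4-C1 and N5-C6 break. The cyano group ends up on N5, and the rest of the skeleton leaves as an alkyne with the amino group on C4. C4 and C6 are joined by a double bond on the left of the drawing and a triple bond on the right. N5, C6, C4 and C1 are the four atoms of the ring at the transition state.

From these structures the forecaster reasoned that a four-center reshuffle through a small cyclic array would be intrinsically unfavorable. It thought the lone pair on N5 could attack the electrophilic carbon C1. The amino group on C4 was thought to push electron density toward the departing alkyne, but the forecaster judged neither help enough to make the step easy. The forecaster argued that push-pull conjugation would stabilize the reactant and raise the cost of breaking its skeleton. It reasoned that the products would lie above the reactant in energy. It concluded that the barrier should carry all of these costs. For the transition state the forecaster expected a late structure resembling the products. Both breaking bonds were expected to be stretched at that point. The forecaster reasoned that C4-C1 should be the one stretched further, since the nitrile would have to swing toward N5.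

Now the calculation. Unless something else is named, an energy here is an electronic energy at ωB97M-V/def2-TZVP on geometries from B3LYP-D3(BJ)/def2-SVP in the gas phase, and a barrier is counted from the minimum at the reactant end of the path. The overall balance of the step comes to a reaction energy of 38.2 kcal/mol in electronic energy between the minima at the two ends of the path at ωB97M-V/def2-TZVP//B3LYP-D3(BJ)/def2-SVP in the gas phase. The climb comes out as a 92.3 kcal/mol barrier in electronic energy above the minimum at the reactant end of the path at ωB97M-V/def2-TZVP//B3LYP-D3(BJ)/def2-SVP in the gas phase. The blind forecast of 62.0 kcal/mol for the barrier in electronic energy above the minimum at the reactant end of the path at ωB97M-V/def2-TZVP//B3LYP-D3(BJ)/def2-SVP in the gas phase lies 30.3 kcal/mol under the calculated value.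

Geometry next. In the calculation the bond tying the cyano group to the skeleton goes from C4-C1 measuring 1.43 Å at the reactant end of the path to C4-C1 measuring 1.63 Å at the transition state. The forecast of 2.05 Å for C4-C1 is 0.42 Å longer than the calculated value. The bond from the methyl-bearing nitrogen to its alkene carbon goes from N5-C6 measuring 1.37 Å at the reactant end of the path to N5-C6 measuring 2.20 Å at the transition state. On that bond, the forecast of 1.95 Å for N5-C6 is 0.25 Å shorter than the calculated value. The new bond has N5-C1 measuring 1.46 Å, with N5-C1 measuring 1.33 Å at the product end of the path as its final value.

By bond order is meant the Wiberg bond order in the IAO basis, by charge the IAO charge, at B3LYP-D3(BJ)/def2-SVP. Around the ring the optimised structure has N5-C1 with a bond order of 0.92 at the transition state, C4-C1 with a bond order of 0.70 and N5-C6 with a bond order of 0.35. The fourth ring bond carries C4-C6 with a bond order of 1.91. For the charges, the alkyne carbon bearing only hydrogen shows C6 with a charge of -0.04 e at the reactant end of the path and C6 with a charge of -0.21 e at the transition state. Its partner shows C4 with a charge of -0.02 e at the reactant end of the path and C4 with a charge of 0.07 e at the transition state.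

Now the distance covered. N5-C1 has covered 75% of the way to its product bond order, and N5-C6 has covered 71% of the way to its product bond order. For the bond to the cyano group, C4-C1 has covered 37% of the way to its product bond order. Over the whole set, the three forming and breaking bonds have made 61% of their change in bond order on average. Along the path the bonds change in one stage, with a synchronicity of 0.80 at the transition state. As for where the transition state sits on the path, the blind forecast that the transition state would be late holds: the transition state is late.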